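`c1cc([C+]([CH:1]=[CH2:4])[CH:8]=[CH2:5])co1>>c1cc(C2=[CH:8][CH2:5][CH2:4][CH+:1]2)co1`

`COc1cccc([C+]([CH:1]=[CH2:4])[CH:8]=[CH2:5])c1>>COc1cccc(C2=[CH:8][CH2:5][CH2:4][CH+:1]2)c1`

One class holds both reactions shown: taken from left to right as drawn, either one is a 4 pi electrocyclic ring closure of a pentadienyl cation.

The 3-furyl member and the 3-methoxyphenyl member share the same five-carbon core. On the left-hand side of each, that core is an open cation: a central carbon with the formal positive charge carries two vinyl arms, one made up of C1 and C4, the other of C8 and C5. The right-hand side of each is a cation with a five-membered carbon ring. The new single bond C4-C5 joins the ends of the two arms. C4-C1 drops to a single bond, and C8-C5 drops to a single bond. A new double bond joins the central carbon to C8, and the formal positive charge stands on C1. The one group that is changed is the ring on the central carbon: a 3-furyl group in the 3-furyl member, a 3-methoxyphenyl group in the 3-methoxyphenyl member. On both sides of each reaction, this group is bonded directly to the central carbon, an atom whose bonds change, and so sits next to one. C1 and C8 are the neighbours of that carbon, and C4 and C5 lie further off.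

Both reaction energies are defined alike: the difference between the reactant and the product, each at its lowest located minimum, with the left-hand side subtracted; the structures of reactants and products were optimised once, at B3LYP-D3(BJ)/def2-SVP, and both levels use them; neither the kind of energy nor the medium changes: each number is an electronic reaction energy in the gas phase; lower means more negative or less positive, and a lower member is named only where the two differ by more than 1.0 kcal/mol.

At B3LYP/def2-SVP the reaction energy of the 3-furyl member is -8.1 kcal/mol and that of the 3-methoxyphenyl member -10.8 kcal/mol: a difference of 2.7 kcal/mol, and the 3-methoxyphenyl member lies lower.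

At B3LYP-D3(BJ)/def2-SVP, -7.4 kcal/mol is computed as the reaction energy of the 3-furyl member, -10.1 kcal/mol as that of the 3-methoxyphenyl member; the difference comes to 2.7 kcal/mol, and the lower value belongs to the 3-methoxyphenyl member.

Subtracting the 3-furyl member's reaction energy from the 3-methoxyphenyl member's gives the energy of a formal exchange: the 3-methoxyphenyl member's reaction forwards, the 3-furyl member's backwards.

Between B3LYP/def2-SVP and B3LYP-D3(BJ)/def2-SVP the shifts in reaction energy are +0.7 kcal/mol for the 3-furyl member, +0.7 kcal/mol for the 3-methoxyphenyl member; the difference is -2.7 kcal/mol both times: unchanged to the tenth.

From 35 reactions of this class 48 pairs were formed and counted: 0.4 kcal/mol is the median size of a difference's change, 0.7 kcal/mol that of a reaction energy's shift; in eight pairs out of ten the change is 0.8 kcal/mol or less; ranking is possible at B3LYP/def2-SVP for 46 pairs: at B3LYP-D3(BJ)/def2-SVP the ranking comes out the same in 46, opposite in none, too close to call in none; this pair was itself counted for the class.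

If a further pair from the class is to be judged, take the difference at B3LYP-D3(BJ)/def2-SVP to be its value at B3LYP/def2-SVP: within 0.8 kcal/mol of that value eight times out of ten; of the 46 ranked pairs the ranking survives in 46; a difference changes by 0.4 kcal/mol in the median, a reaction energy on its own shifts by 0.7 kcal/mol: more, though not twice as much; the 0.8 kcal/mol reflects how the differences scatter, not how accurate either level is.

The rule holds exactly here: the difference is the same to the tenth at both settings; at B3LYP/def2-SVP as at B3LYP-D3(BJ)/def2-SVP, the lower reaction energy belongs to the 3-methoxyphenyl member.

How often such an estimate holds was counted on some computed cases of the class; for further cases it may hold less often.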